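The forecaster could see the two structures and the bonds that change, and no number from any calculation. Written with labels on the reacting atoms, the reaction is `COC(=O)[c:9]1c(=O)o[cH:7][cH:1][cH:3]1.Br[CH:2]=[CH2:4]>>COC(=O)[C@@:9]12C(=O)O[C@@H:7]([CH:1]=[CH:3]1)[C@H:2](Br)[CH2:4]2`. As drawn, from left to right, this step is a Diels-Alder reaction of a 2-pyrone with an alkene. Partner A is `COC(=O)[c:9]1[cH:3][cH:1][cH:7]oc1=O`, which bears C1, C3, C7 and C9, and partner B is `[CH2:4]=[CH:2]Br`, which bears C2 and C4. Two bonds form, C9-C4 and C7-C2. In partner A the ring has six atoms. C9 carries the ester group and is bonded to the lactone carbonyl carbon, and C7 is bonded to the ring oxygen. In partner B, C2 carries the bromine and C4 is the methylene end.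

What can be reasoned from that much? The forecaster reasoned that C9 would be the harder carbon to reach, with the ester group and the lactone carbonyl beside it. It reasoned that the bromine on C2 would polarize the alkene. It thought that C7 would have an empty-orbital coefficient enhanced by the lactone conjugation. The forecaster judged C7 and C2 to be the better-matched pair of ends, and it expected C7-C2 to be the shorter of the two bonds at the transition state. The forecaster argued that a bromoalkene would be a weak partner in either electronic sense. It reasoned that the pyrone ring would have to give up its stabilization, and it concluded that both points should push the barrier up. The forecaster pictured bond formation under way but incomplete at the saddle point, and it expected the transition state to sit centrally between reactant and product.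

Each of those expectations needs a number. Is there a single saddle point between the two sides at all? The calculation has a single imaginary frequency of 527i cm-1, and the path has a single stage.

How long are the two forming bonds there? The optimised structure has C9-C4 at 2.23 Å at the transition state. The forecast of 2.35 Å for C9-C4 turned out 0.12 Å too long, which counts as a hit. Its partner bond stands at C7-C2 at 2.16 Å. The forecast of 2.20 Å for C7-C2 turned out 0.04 Å too long, which counts as a hit. The yardstick for both lengths comes from the other side of the path, with C9-C4 at 1.56 Å at the product end of the path and C7-C2 at 1.54 Å.

A distance still leaves open how much bond exists, and that needs a definition: the charges are IAO charges and the bond orders are of Wiberg's kind, in the IAO basis, at B3LYP-D3(BJ)/def2-SVP. The two new contacts appear as C9-C4 with a bond order of 0.37 at the transition state and C7-C2 with a bond order of 0.40. What of the ring bonds that have to shift? Partner A has C3-C1 with a bond order of 1.52, C9-C3 with a bond order of 1.30 and C1-C7 with a bond order of 1.32, and partner B has C4-C2 with a bond order of 1.47. How far has each new bond come? C9-C4 has made 39% of its change in bond order, and C7-C2 has made 41% of its change in bond order. On average the two forming bonds stand at 40% of their change in bond order. At the transition state, C7-C2 and C9-C4 are about equally far along, with a synchronicity of 0.98 at the transition state. The blind forecast that the transition state would be central holds: the transition state is central.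

That leaves the cost, which needs a convention: here the level is ωB97M-V/def2-TZVP//B3LYP-D3(BJ)/def2-SVP in the gas phase, energies are told in electronic energy and a barrier is measured from the separated molecules, save where something else is named. Across the whole step the calculation has a -32.0 kcal/mol reaction energy at ωB97M-V/def2-TZVP//B3LYP-D3(BJ)/def2-SVP in the gas phase, in electronic energy, between the separate, relaxed molecules of the two sides. What goes into the climb? The electronic distortion energy of partner A at B3LYP-D3(BJ)/def2-SVP in the gas phase, 22.3 kcal/mol, is larger than that of partner B, 12.5 kcal/mol. The 22.3 kcal/mol of electronic energy to distort partner A, the 12.5 kcal/mol of electronic energy to distort partner B and the electronic interaction energy of -17.4 kcal/mol between them add up to the barrier of 17.4 kcal/mol in electronic energy above the separated molecules at B3LYP-D3(BJ)/def2-SVP in the gas phase. Does a surrounding medium move that figure? Going from the gas phase to the SMD (solvation model based on density) continuum model of acetonitrile at B3LYP-D3(BJ)/def2-SVP, in electronic energy, moves the barrier, counted from the separated molecules, by 0.6 kcal/mol: the two values count as about the same. And how much depends on the method? One set of structures, the saddle point and the minima on both sides as optimised at B3LYP-D3(BJ)/def2-SVP, gives a barrier in electronic energy above the separated molecules in the gas phase of 17.4 kcal/mol at B3LYP-D3(BJ)/def2-SVP, 28.4 kcal/mol at B3LYP/6-31G(d), 21.5 kcal/mol at B3LYP-D3(BJ)/def2-TZVP, 25.0 kcal/mol at ωB97X-D/def2-TZVP and 21.6 kcal/mol at ωB97M-V/def2-TZVP. The blind forecast of 26.0 kcal/mol for the barrier in electronic energy above the separated molecules at ωB97M-V/def2-TZVP//B3LYP-D3(BJ)/def2-SVP in the gas phase turned out 4.4 kcal/mol too high.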